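`CC[C:1]1=[CH:5][CH:9]=[CH:8]C1.O=[N+]([O-])[CH:6]=[CH2:2]`

Let us draw the ring of six atoms in which everything happens: C1, C5, C9 and C8 of the diene `CCC1=CC=CC1`, and C2 and C6 of its partner `C=C[N+](=O)[O-]`. With the labels on, the step is `CC[C:1]1=[CH:5][CH:9]=[CH:8]C1.O=[N+]([O-])[CH:6]=[CH2:2]>>CC[C@@:1]12C[C@@H:8]([CH:9]=[CH:5]1)[CH2:2][C@H:6]2[N+](=O)[O-]`. Two bonds form: C1-C6 is a new bond, and C8-C2 is a new bond. Inside the ring C5-C9 rises to a double bond, while C1-C5 drops to a single bond, C9-C8 drops to a single bond and C6-C2 drops to a single bond. C1 carries the ethyl group and C6 carries the nitro group, so the two substituted carbons end up as neighbours in the bicyclic product `CC[C@@]12C=C[C@@H](C[C@H]1[N+](=O)[O-])C2`. The transition state we have is the endo one.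

Now the question on the board: how high is the barrier? Before anyone answers, we have to ask two things. In which kind of energy do we quote it? And from which starting point do we count?

We fix a convention: the level is ωB97M-V/def2-TZVP//B3LYP-D3(BJ)/def2-SVP in the gas phase and the energies are given in electronic energy, unless something else is named; a barrier is counted from the separated molecules. On those terms the saddle point shows a barrier in electronic energy above the separated molecules at ωB97M-V/def2-TZVP//B3LYP-D3(BJ)/def2-SVP in the gas phase that comes to 8.4 kcal/mol.

We walk through the kinds of energy one at a time. With the vibrations at rest included we get a barrier in electronic energy with zero-point energy above the separated molecules at ωB97M-V/def2-TZVP//B3LYP-D3(BJ)/def2-SVP in the gas phase that comes to 10.5 kcal/mol. The next column on the board is a barrier in enthalpy above the separated molecules at ωB97M-V/def2-TZVP//B3LYP-D3(BJ)/def2-SVP in the gas phase that comes to 9.6 kcal/mol. Then comes a barrier in free energy (harmonic, 1 atm) above the separated molecules at ωB97M-V/def2-TZVP//B3LYP-D3(BJ)/def2-SVP in the gas phase that comes to 23.8 kcal/mol. How do the soft vibrations enter? Treated the other way, the same saddle point has a barrier in free energy (low modes after Grimme, 1 atm) above the separated molecules at ωB97M-V/def2-TZVP//B3LYP-D3(BJ)/def2-SVP in the gas phase that comes to 24.2 kcal/mol. The standard state of a free energy for dissolved species is a fixed reference concentration for every species, in place of the fixed reference pressure used for a gas. With that change of reference we write down a barrier in free energy (low modes after Grimme, 1 M) above the separated molecules at ωB97M-V/def2-TZVP//B3LYP-D3(BJ)/def2-SVP in the gas phase that comes to 22.3 kcal/mol.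

Now the other question, the starting point of the count. What do we get if we count from the pair once the two molecules have come together? For that zero the calculation finds a barrier in electronic energy above the complex of the two partners at ωB97M-V/def2-TZVP//B3LYP-D3(BJ)/def2-SVP in the gas phase that comes to 13.7 kcal/mol. In free energy the same zero gives a barrier in free energy (low modes after Grimme, 1 M) above the complex of the two partners at ωB97M-V/def2-TZVP//B3LYP-D3(BJ)/def2-SVP in the gas phase that comes to 16.6 kcal/mol. How far apart do the two zeros lie at the level of the geometries? There, counted from the complex of the two partners the barrier in electronic energy at B3LYP-D3(BJ)/def2-SVP in the gas phase is 7.9 kcal/mol higher than counted from the separated molecules. One caution: in a basis of this size each partner borrows the other's basis functions once the two are close, which lowers the complex and the transition state by a few kcal/mol against the separated molecules (basis-set superposition).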